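Student: How high is the barrier for this ring closure, and what does its transition state look like?

On seeing the two structures, the forecaster thought of a cycloaddition in which a chain of four carbons adds across a double bond. Let me set out the drawn structures and then return to that reasoning. To name the molecules, partner A is `[CH2:6]=[CH:3]/[CH:9]=[CH:2]/Br`, which bears C2, C3, C6 and C9, and partner B is `[CH2:5]=[C:8](F)C(=O)OC`, which bears C5 and C8. The whole change is `Br/[CH:2]=[CH:9]/[CH:3]=[CH2:6].COC(=O)[C:8](F)=[CH2:5]>>COC(=O)[C@@:8]1(F)[C@H:2](Br)[CH:9]=[CH:3][CH2:6][CH2:5]1`. In partner A the bromine stands on C2, and the chain runs from C2 over C9 and C3 to the methylene end C6. In partner B the carbon C8 bears both the fluorine and the ester group, and C5 is a methylene end. Two bonds form: C6-C5 is a new bond between the two methylene ends, and C2-C8 is a new bond between the two substituted carbons. With them a ring of six carbons closes in the product. In the drawn structures C3-C9 rises to a double bond. C6-C3 drops to a single bond, C9-C2 drops to a single bond, and C5-C8 drops to a single bond.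

Now the reasoning from the structures alone. The forecaster reasoned that the ester group would draw electron density out of the double bond of the fluoroacrylate, and that the fluorine would add to that polarisation, though this last point is probably mistaken, since the fluorine's π donation towards C5 opposes the ester's pull. It thought that the bromine would push the bromodiene in neither direction with any force. The forecaster argued that the polarisation would leave the contact between the two substituted carbons the weaker and longer one at the saddle point, so the contact between the methylene ends should be the shorter of the two. For the height of the barrier, the forecaster expected the exo arrangement to cost something against the best orientation. It reasoned that the bromine close to one forming bond would add to the cost, and that bringing two molecules into one would add an entropy penalty on top. The barrier should therefore lie somewhat above that of an unsubstituted diene with an acrylate. The forecaster pictured long forming bonds and a diene still close to planar, so the saddle point should come early.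

Turn now to the optimised saddle point, where the reacting atoms form a ring of six atoms in an exo arrangement, with the ester carbonyl group s-cis to the reacting double bond beside it. Between the methylene ends the calculation finds C6-C5 measuring 2.06 Å at the transition state. On this distance, the forecast of 2.15 Å for C6-C5 is 0.09 Å longer than the calculated value and counts as a hit. The other contact, between the bromine-bearing carbon and the fluorine-bearing carbon, appears as C2-C8 measuring 2.52 Å. The forecast of 2.55 Å for C2-C8 is 0.03 Å longer than the calculated value and counts as a hit.

How far have the two bonds come by then? A word on the measures used: the bond orders are of Wiberg's kind, in the IAO basis and the charges are IAO charges, at B3LYP-D3(BJ)/def2-SVP. By that measure, C6-C5 has covered 46% of the way to its product bond order at the transition state, and C2-C8 has covered 22% of the way to its product bond order. As a summary of the pair, on average the two forming bonds stand at 34% of their change in bond order. Regarding the place of the saddle point along the way, the blind forecast that the transition state would be early holds: the saddle point is early.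

That leaves your question about the height. The convention comes before the number: the level is ωB97M-V/def2-TZVP//B3LYP-D3(BJ)/def2-SVP in the gas phase and the energies are given in free energy (low modes after Grimme, 1 atm), unless something else is named; a barrier is counted from the separated molecules. The computed climb is a barrier in free energy (low modes after Grimme, 1 atm) above the separated molecules at ωB97M-V/def2-TZVP//B3LYP-D3(BJ)/def2-SVP in the gas phase that comes to 34.1 kcal/mol. For this quantity, the blind forecast of 29.5 kcal/mol for the barrier in free energy (low modes after Grimme, 1 atm) above the separated molecules at ωB97M-V/def2-TZVP//B3LYP-D3(BJ)/def2-SVP in the gas phase lies 4.6 kcal/mol under the calculated value.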